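In `C/[CH:8]=[CH:5]/[CH2:6][SiH3:7]>>C[C@H:8]([CH:5]=[CH2:6])[SiH3:7]`, the bond Si7-C8 forms and the bond Si7-C6 breaks, which carries the silicon atom Si7 from one end of a three-carbon chain to the other. The reactant is an allylsilane with the chain C6, C5, C8: Si7 bears three hydrogens and sits on the methylene carbon C6, and C5 is joined by an E double bond to C8. C5 bears one hydrogen. C8, the carbon that receives silicon, bears one hydrogen and a methyl group, the one carbon substituent on the chain. The product is a branched allylsilane. In it, C5-C8 drops to a single bond and C6-C5 rises to a double bond, with C6 now a terminal methylene end. C8 now bears Si7, the methyl group, one hydrogen and C5, four different groups, and is a stereocentre with the configuration as drawn.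

A card (a summary in numbers, counted over reactions of one class) of this reaction's class rests on 33 reactions that we have computed ourselves; each is, as drawn, a 1,3-silyl shift of an allylsilane; without exception they start from an (E)- or (Z)-3-substituted allylsilane with three hydrogens on silicon, an (E)-3-substituted allyldimethylsilane, or an (E)-crotylsilane with two hydrogens and an aryl or tert-butyl group on silicon. Measured from the minimum at the reactant end of the path, every barrier here is an electronic energy at ωB97M-V/def2-TZVP//B3LYP-D3(BJ)/def2-SVP in the gas phase. With 47.1 kcal/mol as their median, eight of ten of the card's barriers fall between 45.4 kcal/mol and 49.9 kcal/mol. For a member left out, the estimate by the others' median lies 1.8 kcal/mol from its calculated barrier on the mean; it comes within two kcal/mol for 76% of the members. For this reaction the estimate, the median of the other members, is 47.0 kcal/mol. Computed, this reaction's barrier comes to 48.8 kcal/mol. That lies inside the span of the card's middle eight tenths. 1.8 kcal/mol too low: so the estimate came out, a miss about as large as the card's mean error of 1.8 kcal/mol. At the saddle point, in eight of ten of the card's reactions Si7-C8 measures between 2.29 Å and 2.40 Å; the card's estimate is 2.36 Å, the calculated length 2.30 Å; in eight of ten of the card's reactions Si7-C6 measures between 2.33 Å and 2.49 Å; the card's estimate is 2.39 Å, the calculated length 2.32 Å.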